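`CC[C:8]#[N+:1][CH2-:9].CCC[C:3](C)=[CH2:7]`

Look at the alkenes before anything else. Each has a terminal methylene, C7, double-bonded to C3, and C3 carries a methyl group and one group that changes from member to member. Here is the propyl member as drawn: `CC[C:8]#[N+:1][CH2-:9].CCC[C:3](C)=[CH2:7]>>CCC[C@@:3]1(C)[C:8](CC)=[N:1][CH2:9][CH2:7]1`. Its unbranched chain of three carbons is joined to C3 through a methylene. The (methoxycarbonyl)methyl member, `[CH2:7]=[C:3](C)CC(=O)OC`, also has a methylene on C3, and that methylene links C3 to an ester group. In the other two members a carbon bonded to oxygen stands directly on C3. In the 1,3-dioxolan-2-yl member, `C=C(C)C1OCCO1`, that carbon bears two ring oxygens. In the propanoyl member, `C=C(C)C(=O)CC`, it is a ketone carbonyl carbon, next to the double bond.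

The partner never changes: `[CH2-:9][N+:1]#[C:8]CC`, with an ethyl group on C8 and a methylene end, C9, on N1. What must happen? C8-C3 forms, C9-C7 forms, and C3-C7 drops to a single bond. You end with a five-membered ring containing a carbon-nitrogen double bond, as in `CCC[C@]1(C)CCN=C1CC`.

What would you forecast from these drawings alone? The forecaster reasoned that the barrier would depend mainly on how low the alkene's empty orbital would lie. It expected the conjugated ketone to pull electron density strongly from C3 and C7, giving the propanoyl member the lowest barrier. It reasoned that the ester group should withdraw inductively through the methylene, and that this would put the (methoxycarbonyl)methyl member second. The forecaster argued that the two oxygens of the 1,3-dioxolan-2-yl member would help, and that branching at the atom on C3 would cost about as much. The forecaster judged that this would leave that member third. With only an alkyl group on C3, the propyl member should have the highest barrier.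

How high are the barriers, then? The setting, unless another is named: electronic energy, ωB97M-V/def2-TZVP//B3LYP-D3(BJ)/def2-SVP, the gas phase, with a barrier measured from the separated molecules. The blind forecast that the barriers would rise in the order the propanoyl member, the (methoxycarbonyl)methyl member, the 1,3-dioxolan-2-yl member and the propyl member holds as far as the calculation tells them apart: in rising order of the barrier in electronic energy above the separated molecules at ωB97M-V/def2-TZVP//B3LYP-D3(BJ)/def2-SVP in the gas phase: the propanoyl member, -0.3 kcal/mol; the 1,3-dioxolan-2-yl member, 4.8 kcal/mol, and the (methoxycarbonyl)methyl member, 5.6 kcal/mol, about the same; the propyl member, 8.5 kcal/mol. Across the four members you have a range of 8.8 kcal/mol between the lowest and the highest value of the barrier in electronic energy above the separated molecules at ωB97M-V/def2-TZVP//B3LYP-D3(BJ)/def2-SVP in the gas phase in the series. A second measure of the spread is a range of 9.8 kcal/mol between the lowest and the highest value of the barrier in electronic energy above the separated molecules at B3LYP-D3(BJ)/def2-SVP in the gas phase in the series.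

Now look inside the transition states. By bond order is meant the Wiberg bond order in the IAO basis, by charge the IAO charge, at B3LYP-D3(BJ)/def2-SVP. How far along are the forming bonds? The transition state is early in all four members. On average the two forming bonds stand at 24% of their change in bond order at the transition state of the propyl member, and on average the two forming bonds stand at 19% of their change in bond order at the transition state of the propanoyl member. How evenly do the two bonds form? In rising order of the synchronicity at the transition state: the propanoyl member, 0.71; the 1,3-dioxolan-2-yl member, 0.94, and the (methoxycarbonyl)methyl member, 0.97, and the propyl member, 0.98, about the same. At the transition state of the propyl member, C9-C7 and C8-C3 are about equally far along. For the bond at the terminal carbon, set C9-C7 at 2.50 Å at the transition state of the propyl member beside C9-C7 at 2.49 Å at the transition state of the propanoyl member.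

Now the charges, one atom at a time. Take C8, the carbon that bonds to C3: in rising order of the charge on C8 at the transition state: the propyl member, 0.04 e, and the (methoxycarbonyl)methyl member, 0.06 e, and the 1,3-dioxolan-2-yl member, 0.06 e, about the same; the propanoyl member, 0.10 e. On C3 itself, the two members with a methylene there show C3 with a charge of 0.02 e at the transition state of the propyl member and C3 with a charge of 0.01 e at the transition state of the (methoxycarbonyl)methyl member. The two with an oxygen-bearing carbon there show C3 with a charge of -0.01 e at the transition state of the 1,3-dioxolan-2-yl member and C3 with a charge of -0.04 e at the transition state of the propanoyl member. Does the charge on C3 go along with the barrier?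

Among the four members, in every pair that differs in both, the lower barrier in electronic energy above the separated molecules at ωB97M-V/def2-TZVP//B3LYP-D3(BJ)/def2-SVP in the gas phase goes with the more negative charge on C3 at the transition state; in one further pair the barrier differs though that charge does not.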